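Notes to self on the fragmentation of `C[NH:9][C:3](=[O:1])[CH:5](O)[CH:2]=O`. Start with what is drawn. N9 carries a methyl group and one hydrogen and is bonded to C3, the amide carbon, whose oxygen is O1. C3 is bonded to C5, which carries a hydroxyl group and one hydrogen. C5 in turn holds C2, the carbon of an aldehyde group. The products are `O[CH:5]=[C:3]=[O:1]` and `C[NH:9][CH:2]=O`. In the second product N9 sits on C2, so the formyl group has moved from carbon to nitrogen. Reading the bonds off the drawings: N9-C2 forms, C5-C2 breaks, N9-C3 breaks, and C5-C3 rises to a double bond. The reacting atoms N9, C3, C5 and C2 make a ring of four atoms at the transition state.

What would one expect from the structures alone? The forecaster reasoned that a four-membered cyclic arrangement should be costly. It reasoned that the lone pair on the amide nitrogen is shared with the carbonyl group, so that the nitrogen should be a weak nucleophile. Cutting the amide bond was expected to cost a great deal, and the hydroxyl group and the aldehyde carbonyl were expected to give only some help. For the sequence, the forecaster pictured the nitrogen leaning toward the aldehyde carbon while the carbon-carbon bond was still largely intact, so N9-C2 should change before C5-C2. The forecaster thought that a fragmentation into two neutral molecules should have its transition state roughly midway, that is, central. The forecaster argued that attack and the two cleavages would be staggered, so the path should run in two stages.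

Now the calculation. Conventions for everything below: the level is B3LYP-D3(BJ)/def2-SVP in the gas phase and the energies are given in electronic energy, unless something else is named; a barrier is counted from the minimum at the reactant end of the path. Also to keep in mind, the bond orders are of Wiberg's kind, in the IAO basis and the charges are IAO charges.

Walking from the reactant end, the place to stop is the top of the path, and the thing to look at there is the four-membered ring, with all three reacting bonds side by side: at 49% of the stretch of the path in which the bonds change the electronic energy at B3LYP-D3(BJ)/def2-SVP in the gas phase is 50.9 kcal/mol above the minimum at the reactant end of the path, with N9-C2 at 1.58 Å (bond order 0.75), C5-C2 at 2.12 Å (0.41), N9-C3 at 1.57 Å (0.75). For the location of the saddle point, the transition state lies at 49% of the stretch of the path in which the bonds change. The blind forecast that the transition state would be central holds: judged by how far the bond changes have come, the transition state is central.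

How high is that top? The path has a barrier of 50.9 kcal/mol in electronic energy above the minimum at the reactant end of the path at B3LYP-D3(BJ)/def2-SVP in the gas phase. A single point on the same geometry gives a barrier of 54.5 kcal/mol in electronic energy above the minimum at the reactant end of the path at ωB97M-V/def2-TZVP//B3LYP-D3(BJ)/def2-SVP in the gas phase. On the height, the blind forecast of 47.0 kcal/mol for the barrier in electronic energy above the minimum at the reactant end of the path at B3LYP-D3(BJ)/def2-SVP in the gas phase was 3.9 kcal/mol too low.

Next, go on toward the product end and check the same three bonds again, with an eye on how the formamide fragment and the ketene fragment stand to each other. The calculation finds that at 75% of the stretch of the path in which the bonds change the electronic energy at B3LYP-D3(BJ)/def2-SVP in the gas phase is 45.5 kcal/mol above the minimum at the reactant end of the path, with N9-C2 at 1.44 Å (bond order 0.98), C5-C2 at 2.62 Å (0.10), N9-C3 at 1.81 Å (0.45).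

Which bond changes when? Three markers for that, one per bond. N9-C2 is half changed at 42% of the stretch of the path in which the bonds change. C5-C2 is half changed at 45% of that stretch. N9-C3 is half changed at 64% of that stretch.

Now the sequence of the two bonds at C2. The blind forecast that N9-C2 would change before C5-C2 along the path stays open: the calculation does not settle it.

What remains is the shape of the path as a whole: the forecast that the path would run in two stages does not hold: along the path the bonds change in one stage.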